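`COc1ccc(/[CH:8]=[CH:6]/[CH2:1][N:3]=[N+:5]=[N-:7])cc1`

N7-C8 has to be made and N3-C1 has to be broken in `COc1ccc(/[CH:8]=[CH:6]/[CH2:1][N:3]=[N+:5]=[N-:7])cc1>>COc1ccc([C@H:8]([CH:6]=[CH2:1])[N:7]=[N+:5]=[N-:3])cc1`. The step drawn here, read from left to right, is a [3,3]-sigmatropic shift of an allylic azide (Winstein rearrangement). The reactant is an allylic azide with a three-carbon chain, C8, C6 and C1, on a para-methoxyphenyl ring. C8 is the carbon joined to the ring, and the double bond C6-C8 is drawn trans. The azide hangs from C1, a methylene carbon, through N3; N5 is the middle nitrogen with the formal plus charge, and N7 is the free end with the formal minus charge. The product is an isomer of the reactant and is again an allylic azide. The new bond N7-C8 ties the former free end of the azide to the carbon that carries the ring. The bond N3-C1 is lost, and N3 becomes the free end of the azide, now with the formal minus charge. In the same step C6-C8 drops to a single bond and C1-C6 rises to a double bond. C1 is now the methylene end of a terminal vinyl group, and C6 is the inner carbon of that group. C8 carries one hydrogen, the ring, N7 and C6, and is drawn as a stereocentre in the product. For both reaction energies the reactant side's energy is taken off the product side's: a difference between the reactant and the product, each at its lowest located minimum; everything here is at B3LYP-D3(BJ)/def2-SVP in the gas phase, the geometries and harmonic frequencies too; in this class one molecule becomes another. This step has an electronic reaction energy of 4.4 kcal/mol; with zero-point energy it stands at 3.9 kcal/mol: a correction of -0.5 kcal/mol. Every vibration keeps some energy even at absolute zero, its zero-point energy; as many molecules leave as entered, and what changes is how stiff the vibrations are. Taking every class together, over 14,077 computed steps in which one molecule becomes another, none larger than 26 non-hydrogen atoms, the correction has a median of 0.0 kcal/mol, and four in five lie between -0.9 kcal/mol and +1.8 kcal/mol; so a step of no known class is estimated by its electronic reaction energy unchanged, with 1.8 kcal/mol as the margin. In this class by itself 108 steps are counted: a median correction of -0.5 kcal/mol, with four in five from -0.9 kcal/mol to -0.3 kcal/mol; this step's own correction lies inside that range. The finer rule puts the reaction energy with zero-point energy of a further step of the class at its electronic reaction energy less 0.5 kcal/mol, margin 0.4 kcal/mol, that range's farthest reach from its median; what the margin covers is the correction's spread, not the error of a reaction energy. This step by the coarser rule: 4.4 kcal/mol unchanged, against 3.9 kcal/mol from the calculation, a gap of 0.5 kcal/mol, inside that rule's margin of 1.8 kcal/mol. With the class's median, 4.4 kcal/mol less 0.5 kcal/mol, the estimate for this step, 3.9 kcal/mol, meets the computed value to the tenth; of the two the class's rule lands nearer.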